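`CC(C)C[N@H+:3](C)[BH3-:1].C[CH:4]=[O:6]`

In the isobutyl member, N3 carries B1, H3, a methyl group and an isobutyl group, as drawn in `[BH3-][N@@H+](C)CC(C)C`. Its partner is acetaldehyde, `C[CH:4]=[O:6]`, which offers C4 and O6 as the two receiving atoms. The whole step as drawn is `CC(C)C[N@H+:3](C)[BH3-:1].C[CH:4]=[O:6]>>CC(C)C[N:3](C)[BH2:1].C[CH2:4][OH:6]`. H1 leaves B1 for C4, and H3 leaves N3 for O6. The H1-C4 and H3-O6 bonds form; the B1-H1 and H3-N3 bonds break. The 3-chlorophenyl member, `[BH3-:1][N@H+:3](C)c1cccc(Cl)c1`, differs in one group: a 3-chlorophenyl ring stands on N3 in place of the isobutyl group. The varied group is thus attached directly to N3, the atom that gives up H3, and N3 is in turn bonded to B1, the atom that gives up H1.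

The forecaster reasoned that the aryl ring would withdraw electron density from N3 and leave the hydrogen on boron a poorer hydride. It also reasoned that the ring would make H3 more acidic, but that the loss in hydride strength should outweigh this gain. The isobutyl group was thought to donate electron density and make H1 a better hydride donor. The forecaster concluded that the isobutyl member should have the lower barrier and guessed the size of the gap.

Unless something else is named, barriers are counted from the separated molecules and given in electronic energy, in the gas phase, at ωB97M-V/def2-TZVP//B3LYP-D3(BJ)/def2-SVP. On the ordering of the two members, the blind forecast that the isobutyl member would have the lower barrier does not hold: the barrier in electronic energy above the separated molecules at ωB97M-V/def2-TZVP//B3LYP-D3(BJ)/def2-SVP in the gas phase for the isobutyl member, 8.7 kcal/mol, is higher than that for the 3-chlorophenyl member, 5.6 kcal/mol. The blind forecast of 2.5 kcal/mol for the gap by which the isobutyl member would lie below the other, both barriers taken in electronic energy above the separated molecules at ωB97M-V/def2-TZVP//B3LYP-D3(BJ)/def2-SVP in the gas phase, came out 5.6 kcal/mol too large. Set directly side by side, the barrier in electronic energy above the separated molecules at ωB97M-V/def2-TZVP//B3LYP-D3(BJ)/def2-SVP in the gas phase of the isobutyl member lies 3.1 kcal/mol above that of the 3-chlorophenyl member.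

The transition states come next, and by bond order is meant the Wiberg bond order in the IAO basis, by charge the IAO charge, at B3LYP-D3(BJ)/def2-SVP. The varied group stands on N3. The next atom to ask about is H3, on its way from N3 to O6. For this hydrogen, H3-O6 and H3-N3 are about equally far along at the transition state of the isobutyl member, and at the transition state of the 3-chlorophenyl member, H3-O6 and H3-N3 are about equally far along. B1 is bonded to N3, and the question moves to H1, on its way from B1 to C4. For this second hydrogen, B1-H1 and H1-C4 are about equally far along at the transition state of the isobutyl member, and B1-H1 and H1-C4 are about equally far along at the transition state of the 3-chlorophenyl member. Now the two hydrogens can be set against each other. On the forming side, at the transition state of the isobutyl member, H1-C4 is further along than H3-O6, and at the transition state of the 3-chlorophenyl member, H1-C4 is further along than H3-O6. On the breaking side, at the transition state of the isobutyl member, B1-H1 is further along than H3-N3, and at the transition state of the 3-chlorophenyl member, H3-N3 is less advanced than B1-H1. Beyond the single bonds, the two members are about the same in the mean share of their change in bond order that the four forming and breaking bonds have made, the charge on H3, the charge on N3, the charge on B1, the charge on H1, the charge on C4, the charge on O6 and the synchronicity, all at the transition state.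

On the product side stand `BN(C)CC(C)C` or `BN(C)c1cccc(Cl)c1`, each beside the ethanol `CCO`. Between the two ends of the step, the reaction energy in electronic energy between the separate, relaxed molecules of the two sides at ωB97M-V/def2-TZVP//B3LYP-D3(BJ)/def2-SVP in the gas phase for the isobutyl member, -19.0 kcal/mol, is higher than that for the 3-chlorophenyl member, -22.5 kcal/mol. One further comparison of barriers remains. The barrier in electronic energy above the separated molecules at B3LYP-D3(BJ)/def2-SVP in the gas phase for the 3-chlorophenyl member, -1.9 kcal/mol, is lower than that for the isobutyl member, 1.0 kcal/mol.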